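`C/[C:5]([N:8]=[C:7]=O)=[CH:2]\N`

Four atoms carry every change in this step: C2, C5, N8 and C7, and at the saddle point they form a ring of four atoms. What do the structures say before any energy is asked for? The reactant `C/[C:5]([N:8]=[C:7]=O)=[CH:2]\N` is an open chain. C5 bears a methyl group and is double-bonded to C2, which carries the amino group. C5 is also bonded to N8, the nitrogen of the isocyanate group, and N8 is double-bonded to C7, the carbon that holds the oxygen. In the product `C[C:5]1=[N:8][C:7](=O)[CH:2]1N` the two ends of this chain are joined. The bond C2-C7 forms. C5-C2 drops to a single bond. C5-N8 rises to a double bond. N8-C7 drops to a single bond. The carbon-oxygen double bond on C7 is drawn the same on both sides.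

What must be fixed before a barrier can be quoted at all? A convention is needed: unless something else is named, an energy here is an electronic energy at B3LYP-D3(BJ)/def2-SVP in the gas phase, and a barrier is counted from the minimum at the reactant end of the path. The saddle point and the minima on both sides of it were optimised at B3LYP-D3(BJ)/def2-SVP; each other level is a single point on those structures.

Three questions are then open. How high is the climb from the open chain to the saddle point? What do the other levels make of it? And by how much does the number move when the level is changed?

On the height, the calculation finds that, with the saddle point and the minima on both sides kept as optimised at B3LYP-D3(BJ)/def2-SVP, the barrier in electronic energy above the minimum at the reactant end of the path in the gas phase comes to 40.9 kcal/mol at B3LYP/def2-SVP, 39.1 kcal/mol at M06-2X/def2-TZVP and 40.8 kcal/mol at B3LYP-D3(BJ)/def2-SVP.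

What lies at the other end of the path? The calculation gives a reaction energy of 23.3 kcal/mol in electronic energy between the minima at the two ends of the path at B3LYP-D3(BJ)/def2-SVP in the gas phase. What do the single points give for the same quantity? One of them gives a reaction energy of 23.2 kcal/mol in electronic energy between the minima at the two ends of the path at B3LYP/def2-SVP//B3LYP-D3(BJ)/def2-SVP in the gas phase. The next one gives a reaction energy of 18.4 kcal/mol in electronic energy between the minima at the two ends of the path at M06-2X/def2-TZVP//B3LYP-D3(BJ)/def2-SVP in the gas phase.

Now the movement of the barrier, level by level, in the same order. According to the calculation, going from B3LYP-D3(BJ)/def2-SVP to B3LYP/def2-SVP//B3LYP-D3(BJ)/def2-SVP, in electronic energy in the gas phase, moves the barrier, counted from the minimum at the reactant end of the path, by 0.1 kcal/mol, which counts as about the same. For the second change of level, going from B3LYP-D3(BJ)/def2-SVP to M06-2X/def2-TZVP//B3LYP-D3(BJ)/def2-SVP, in electronic energy in the gas phase, lowers the barrier, counted from the minimum at the reactant end of the path, by 1.7 kcal/mol.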